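`C[SiH:1](C)[CH2:3][C:2](c1ccc(F)cc1)=[O:5]`

The reactant places silicon on a methylene carbon: Si1 bears two methyl groups and one hydrogen and is bonded to C3. C3 is joined to the carbonyl carbon C2, which also bears a para-fluorophenyl ring, and O5 is the carbonyl oxygen. The step as drawn is `C[SiH:1](C)[CH2:3][C:2](c1ccc(F)cc1)=[O:5]>>C[SiH:1](C)[O:5][C:2](c1ccc(F)cc1)=[CH2:3]`. As drawn, from left to right, this step is a 1,3-shift of a silyl group from carbon to oxygen. The Si1-O5 bond forms, the Si1-C3 bond breaks, C3-C2 rises to a double bond and C2-O5 drops to a single bond.

Two quantities can be asked of this change: the height of its saddle point and the energy between its two ends. The forecaster pictured silicon passing through a pentacoordinate arrangement in a four-center saddle point. It reasoned that this expansion of coordination should cost energy. It argued that the readiness of silicon to accept a fifth ligand should keep the saddle point beneath a dissociative route. The forecaster reasoned that the new silicon-oxygen bond should outweigh the silicon-carbon bond that it replaces. It expected the loss of the carbonyl double bond to offset part of that gain. It expected a net release of energy along the path.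

For what comes next, the level is ωB97M-V/def2-TZVP//B3LYP-D3(BJ)/def2-SVP in the gas phase and the energies are given in electronic energy, unless something else is named; a barrier is counted from the reactant at its lowest located minimum. The calculation finds a barrier of 29.5 kcal/mol in electronic energy above the reactant at its lowest located minimum at ωB97M-V/def2-TZVP//B3LYP-D3(BJ)/def2-SVP in the gas phase. The blind forecast of 33.0 kcal/mol for the barrier in electronic energy above the reactant at its lowest located minimum at ωB97M-V/def2-TZVP//B3LYP-D3(BJ)/def2-SVP in the gas phase lies 3.5 kcal/mol over the calculated value.

Zero-point energy is the vibrational energy that a molecule keeps even at absolute zero. Including it gives a barrier of 28.6 kcal/mol in electronic energy with zero-point energy above the reactant at its lowest located minimum at ωB97M-V/def2-TZVP//B3LYP-D3(BJ)/def2-SVP in the gas phase. Enthalpy brings a barrier of 28.1 kcal/mol in enthalpy above the reactant at its lowest located minimum at ωB97M-V/def2-TZVP//B3LYP-D3(BJ)/def2-SVP in the gas phase. The harmonic treatment of free energy brings a barrier of 30.4 kcal/mol in free energy (harmonic, 1 atm) above the reactant at its lowest located minimum at ωB97M-V/def2-TZVP//B3LYP-D3(BJ)/def2-SVP in the gas phase. Treating the low modes after Grimme gives a barrier of 29.7 kcal/mol in free energy (low modes after Grimme, 1 atm) above the reactant at its lowest located minimum at ωB97M-V/def2-TZVP//B3LYP-D3(BJ)/def2-SVP in the gas phase. The other standard state brings a barrier of 30.4 kcal/mol in free energy (harmonic, 1 M) above the reactant at its lowest located minimum at ωB97M-V/def2-TZVP//B3LYP-D3(BJ)/def2-SVP in the gas phase and a barrier of 29.7 kcal/mol in free energy (low modes after Grimme, 1 M) above the reactant at its lowest located minimum at ωB97M-V/def2-TZVP//B3LYP-D3(BJ)/def2-SVP in the gas phase.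

The functional and basis set are the next thing to vary. Keeping the structures of the saddle point and of the minima on both sides as B3LYP-D3(BJ)/def2-SVP gave them, the barrier in electronic energy above the reactant at its lowest located minimum in the gas phase is 33.1 kcal/mol at B3LYP-D3(BJ)/def2-SVP, 31.5 kcal/mol at M06-2X/6-31G(d), 29.9 kcal/mol at PBE0-D3(BJ)/def2-TZVP, 35.7 kcal/mol at ωB97X-D/6-311+G(d,p) and 29.5 kcal/mol at ωB97M-V/def2-TZVP. Set against the geometry's own level, going from B3LYP-D3(BJ)/def2-SVP to M06-2X/6-31G(d)//B3LYP-D3(BJ)/def2-SVP, in electronic energy in the gas phase, lowers the barrier, counted from the reactant at its lowest located minimum, by 1.6 kcal/mol. In the same comparison, going from B3LYP-D3(BJ)/def2-SVP to PBE0-D3(BJ)/def2-TZVP//B3LYP-D3(BJ)/def2-SVP, in electronic energy in the gas phase, lowers the barrier, counted from the reactant at its lowest located minimum, by 3.2 kcal/mol. A third comparison completes the set: going from B3LYP-D3(BJ)/def2-SVP to ωB97X-D/6-311+G(d,p)//B3LYP-D3(BJ)/def2-SVP, in electronic energy in the gas phase, raises the barrier, counted from the reactant at its lowest located minimum, by 2.6 kcal/mol.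

The continuum models come last. Going from the gas phase to a conductor-like polarizable continuum model of acetonitrile at B3LYP-D3(BJ)/def2-SVP, in electronic energy, raises the barrier, counted from the reactant at its lowest located minimum, by 1.6 kcal/mol, and going from the gas phase to the SMD (solvation model based on density) continuum model of acetonitrile at B3LYP-D3(BJ)/def2-SVP, in electronic energy, raises the barrier, counted from the reactant at its lowest located minimum, by 1.4 kcal/mol. Going from the gas phase to a conductor-like polarizable continuum model of toluene at B3LYP-D3(BJ)/def2-SVP, in electronic energy, moves the barrier, counted from the reactant at its lowest located minimum, by 0.9 kcal/mol, which counts as about the same, and going from the gas phase to the SMD (solvation model based on density) continuum model of toluene at B3LYP-D3(BJ)/def2-SVP, in electronic energy, moves the barrier, counted from the reactant at its lowest located minimum, by 0.8 kcal/mol, which counts as about the same.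

The step ends with a reaction energy of -7.2 kcal/mol in electronic energy between the minima at the two ends of the path at ωB97M-V/def2-TZVP//B3LYP-D3(BJ)/def2-SVP in the gas phase. The same path shows a reaction energy of -5.0 kcal/mol in electronic energy between the minima at the two ends of the path at B3LYP-D3(BJ)/def2-SVP in the gas phase. The calculation also yields a reaction energy of -8.0 kcal/mol in electronic energy between the separate, relaxed molecules of the two sides at ωB97M-V/def2-TZVP//B3LYP-D3(BJ)/def2-SVP in the gas phase. The blind forecast of -16.0 kcal/mol for the reaction energy in electronic energy between the separate, relaxed molecules of the two sides at ωB97M-V/def2-TZVP//B3LYP-D3(BJ)/def2-SVP in the gas phase lies 8.0 kcal/mol under the calculated value.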